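Which bonds, by their atom labels, have to be made and broken in `N#C[C:6]1=[C:5](C#N)[C@H:7]2[CH2:9][CH2:8][C@@H:1]1[CH:10]=[C:2]2c1ccco1>>N#C[c:6]1[c:5](C#N)[cH:7][c:2](-c2ccco2)[cH:10][cH:1]1.[CH2:9]=[CH2:8]`?

The step drawn here, read from left to right, is a retro-Diels-Alder loss of an alkene from a bicyclooctadiene to an arene.

What does the starting molecule look like? Its two bridgeheads, C7 and C1, each bear one hydrogen and are joined by three bridges. One bridge is the double bond C5-C6, with C5 attached to C7 and C6 attached to C1, and each of these two carbons bears a cyano group. Another is the double bond C10-C2, with C2 attached to C7 and C10 attached to C1. Here C2 bears a furan ring, attached through the carbon next to the furan oxygen, and C10 bears one hydrogen. The remaining bridge is saturated: two methylene groups, C9 attached to C7 and C8 attached to C1.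

Which bonds break? C7-C9 breaks and C1-C8 breaks, and these two bonds are all that ties the methylene bridge to the bridgeheads. The drawn reaction joins no pair of atoms that stood unbonded in the reactant, so everything gained lies in the order of bonds already present.

What becomes of the methylene bridge? C8-C9 rises to a double bond, and the two carbons leave as ethene, each with its two hydrogens.

What remains of the bicycle? C1, C10, C2, C7, C5 and C6 now form a benzene ring. C7-C5, C7-C2, C6-C1 and C1-C10 gain double-bond character, and C5-C6 and C10-C2, drawn double in the reactant, become ring bonds of that benzene. The two cyano groups stand on neighbouring ring carbons, and C7, C10 and C1 each carry one hydrogen.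

The geometries come from B3LYP-D3(BJ)/def2-SVP; the barriers, electronic energies in the gas phase, count from the reactant at its lowest located minimum.

32.4 kcal/mol at B3LYP/def2-SVP, 31.0 kcal/mol at B3LYP-D3(BJ)/def2-SVP: this step's barrier moves by -1.4 kcal/mol between the two.

The class's own record, 78 steps computed alike: a median move of -1.0 kcal/mol, eight of ten from -1.5 kcal/mol to -0.8 kcal/mol: this step lies inside that span.

The barrier at B3LYP/def2-SVP with the class's median added came within 0.5 kcal/mol of the barrier at B3LYP-D3(BJ)/def2-SVP in eight of ten or more of these steps: allow for as much on a next step of the class.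

On this step itself 32.4 kcal/mol with the median added gives 31.4 kcal/mol, 0.4 kcal/mol from the 31.0 kcal/mol at B3LYP-D3(BJ)/def2-SVP: within that allowance.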